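Student: Which bonds change when this alkyne meets this borane, and how high is the barrier of the step?

Tutor: Begin with what sits on the reacting atoms in `Fc1ccc([C:5]#[CH:9])cc1.C[BH:2]C>>C[B:2](C)[C:5](c1ccc(F)cc1)=[CH2:9]`. The alkyne carbon C5 carries a para-fluorophenyl ring, its partner C9 carries one hydrogen, and the two share a triple bond. The borane is dimethylborane: B2 carries two methyl groups and H2, three substituents in all. The step drawn here, read from left to right, is a hydroboration of an alkyne by a free monomeric borane, boron and hydrogen adding to one side over four centres. Two new bonds form, C5-B2 and C9-H2, and B2-H2 breaks. B2 attaches to the carbon bearing the aryl ring, and H2 attaches to the terminal carbon. The C5-C9 triple bond becomes a double bond. The product `[CH2:9]=[C:5]([B:2](C)C)c1ccc(F)cc1` is a vinylborane: C5 now bears the dimethylboryl group and the aryl ring, and C9 is a methylene end with two hydrogens, the former H2 among them.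

B3LYP-D3(BJ)/def2-SVP, gas phase, for energies, geometries and harmonic frequencies alike; in this class two molecules meet at the saddle point, and both barriers count from the separated molecules. Vibrations keep half a quantum each even at absolute zero: the zero-point energy; its change on the way to the saddle point goes into the barrier. +1.7 kcal/mol: that is the correction of this step, whose barrier is 2.5 kcal/mol in electronic energy and 4.2 kcal/mol with zero-point energy. Over 76 counted steps of the class: a median correction of +1.8 kcal/mol, +0.1 kcal/mol to +2.2 kcal/mol for four in five; this step's correction lies inside that range. For a further step of the class: its electronic barrier plus 1.8 kcal/mol, margin 1.7 kcal/mol: enough in at least four of five counted steps. Here: 2.5 kcal/mol plus 1.8 kcal/mol makes 4.3 kcal/mol, against 4.2 kcal/mol computed: 0.1 kcal/mol apart, inside the margin.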